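In `C(#Cc1c[c:3](c(OC)cc1)[C@@H:8]1O[C@H](COC(C)=O)[C@@H](OC(C)=O)[C@H]1OC(C)=O)c1ccc(C)cc1.c1cc2c(C(=O)[N:2](C2=O)[O:1])cc1>>O=C(OC[C@@H]1[C@H]([C@H]([C:8](O1)[c:3]1cc(ccc1OC)C#Cc1ccc(cc1)C)OC(C)=O)OC(=O)C)C.C1(c2ccccc2C(=O)[N:2]1[OH:1])=O`, H8-O1 has to form and C8-H8 has to break. In kind, the step is a hydrogen atom transfer to the phthalimide N-oxyl radical.

Start with the substrate. Its saturated ring has five members, one of them an oxygen. C8 is the ring carbon bonded to that oxygen. C8 also carries H8 and is joined through C3 to a benzene ring. On that benzene ring, the carbon next to C3 bears a methoxy group, and an alkyne links the same ring to a second benzene ring with a methyl group. The other ring neighbour of C8 bears an acetate group. On the other partner, O1 stands on N2, and N2 stands between two carbonyl groups. O1 carries the unpaired electron on the left of the arrow. On the right, O1 holds the former H8 and C8 carries the unpaired electron.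

What do the bonds look like on the left of the arrow? The substrate has C8-H8 measuring 1.09 Å at the start of the path. The bonds right beside the reacting atoms belong in the picture too. How do C3-C8 and N2-O1 look? The substrate has C3-C8 at 1.51 Å at the reactant end of the path, and the phthalimide oxyl has an N2-O1 length of 1.25 Å at the reactant end of the path.

Now the transition state. How long are the forming and breaking bonds there, with H8 shared between C8 and O1? The saddle point shows 1.26 Å for H8-O1 and 1.30 Å for C8-H8. What about the two neighbouring bonds? Alongside these come C3-C8 measuring 1.47 Å in the transition state and N2-O1 measuring 1.32 Å at the saddle.

And on the right of the arrow? The phthalimide product has H8-O1 measuring 0.98 Å at the path's product end and N2-O1 measuring 1.36 Å at the path's product end. The other product has C3-C8 of length 1.41 Å at the product end.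

How high is the climb, and where does the step end? For the energies, the measure is gas-phase electronic energy, from the two partners' complex. The neural network potential OrbMol v2 supplied both energies and geometries. The potential was built to copy ωB97M-V/def2-TZVPD. A small network trained on similar steps at the potential's target DFT level corrected each electronic energy. The calculation arrives at a barrier that comes to 22.6 kcal/mol. For the whole step there is a reaction energy of -1.0 kcal/mol from one end of the path to the other, the products staying together as one complex. The start is one located arrangement of the partners, in one conformer, which need not be the lowest. Electronic energies hold no zero-point energy, and a hydrogen moves in this step. A hydrogen bond that is not drawn joins the former H8 to an ester oxygen (two bonds from C8) at the end.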